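The forecaster saw the drawn structures and the list of bonds that change, and it saw no number from the calculation. The step on the page is `N12[C@H](S/C(=C\C(=O)OC)C(=C2[C@@]([O-:10])(OCC(F)(F)F)[NH2+:7]CCC)C)[C@H](NC([C@H](O)c2ccccc2)=O)C1=O.c1ccc[nH:6][c:9]1=[O:1]>>C1(=O)N2C(=C(C)/C(S[C@@H]2[C@@H]1NC(=O)[C@H](O)c1ccccc1)=C/C(OC)=O)[C@@]([NH:7]CCC)([OH:10])OCC(F)(F)F.[n:6]1[c:9](cccc1)[OH:1]`.

The drawing shows a proton relay through 2-pyridone that turns a zwitterionic tetrahedral adduct into the neutral one.

On the left, N7 carries H7 and a positive charge, O10 carries a negative charge, and both are bonded to one carbon. In the pyridone, N6 carries H6 and C9 is double-bonded to O1. On the right, the former H6 is bonded to O10 and the former H7 is bonded to O1, so two bonds form, O10-H6 and H7-O1, and two break, N7-H7 and N6-H6.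

The forecaster reasoned that the charge separation would be costly and that removing it should be strongly downhill. It argued that the oxyanion at O10 would remain a powerful base facing a fairly acidic lactam hydrogen. The forecaster expected H6 to be largely on O10 in the transition state, with O10-H6 close to a normal hydroxyl bond. It reasoned that the pyridone would then resemble its anion and that O1 would be strongly basic. The remaining barrier was thought to lie in moving H7 between N7 and O1. The forecaster expected H7 to sit near the middle of that gap. It reasoned that short contacts in the reactants and a strongly downhill step should keep the barrier very low, and that the loss of lactam stabilisation should keep it above zero.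

As a synthetic chemist, I want two things from the calculation: the height of the climb and the place of each hydrogen at the top.

Both geometries and energies were computed with OrbMol v2, a neural network potential.

Counting starts at the minimum on the reactant side, in gas-phase electronic energy, unless noted; in that minimum the molecules form one complex.

The step as a whole has a -2.6 kcal/mol reaction energy, between the minima at either end, with the products together as one complex. For the climb itself the computation returns a 4.5 kcal/mol barrier. The blind forecast of 2.5 kcal/mol for the barrier ended up 2.0 kcal/mol too low. The path began from a single starting conformer.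

Take H6 next. On the pyridone side the optimised structures have an N6-H6 separation of 1.05 Å at the path's reactant end and N6-H6 measuring 1.35 Å at the saddle point. On the oxygen side they have O10-H6 of length 0.99 Å at the path's end and O10-H6 measuring 1.15 Å at the saddle. The guess of 1.12 Å for O10-H6 was 0.03 Å too short.

Lengths are one measure of these bonds, and bond orders are another. GFN2-xTB gave the Wiberg bond orders. The two bonds to H6 come out as N6-H6 with a bond order of 0.37 in the transition state and O10-H6 with a bond order of 0.50. The two bonds to H7 come out as N7-H7 with a bond order of 0.68 and H7-O1 with a bond order of 0.21. The pyridone's carbon-oxygen bond appears as O1-C9 with a bond order of 1.36.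

That leaves the lengths around H7. The nitrogen side has N7-H7 of length 1.05 Å at the reactant end and N7-H7 measuring 1.11 Å at the saddle. Of the two bonds that break, N6-H6 at the saddle point, 1.35 Å, is longer than N7-H7, 1.11 Å. The oxygen side has an H7-O1 length of 1.00 Å at the product end of the path and H7-O1 measuring 1.46 Å at the transition state. The forecast of 1.30 Å for H7-O1 was 0.16 Å too short. The potential mimics ωB97M-V/def2-TZVPD. A shift fitted to DFT on like steps lowered the energy of the saddle point by three tenths of a kcal/mol.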